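Start with what the forecaster had in front of it: the structures, the bonds that change, the level, the medium and the question. What it lacked was any number from the calculation. You can sit in the same seat, so look at the step as drawn: `O=CC[S:2][O:6][CH2:3][C:8]#[CH:7]>>O=CC[S@@:2]([CH:7]=[C:8]=[CH2:3])=[O:6]`.

The step drawn here, read from left to right, is a [2,3]-sigmatropic rearrangement of a propargylic sulfenate to an allenyl sulfoxide.

What can you read off the drawing? On the left, S2 is bonded to O6, O6 is bonded to the methylene carbon C3, and C3 is bonded to the alkyne carbon C8, which is triple-bonded to the terminal carbon C7. S2 also carries a two-carbon chain that ends in an aldehyde group, and that chain stays attached throughout. On the right, S2 holds C7 and O6, and the three carbons C7, C8 and C3 form an allene. The drawing also marks S2 as a stereocentre. Which bonds must change? C7-S2 forms and C3-O6 breaks. C8-C3 rises to a double bond, O6-S2 rises to a double bond, and C7-C8 drops to a double bond. At the transition state the reacting atoms form a ring of five atoms.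

What would a forecaster make of this? The forecaster pictured the sulfur lone pair bonding to C7 in a cyclic transition state. The forecaster reasoned that the strong sulfur-oxygen bond of the sulfoxide would favour the product strongly. It reasoned that so exothermic a step should place the transition state on the reactant side. A step of that kind should keep the new C7-S2 bond long at that point and the breaking C3-O6 bond only moderately stretched. The forecaster argued that an unsubstituted terminal carbon at C7 should keep the barrier low. The forecaster concluded with one figure for the barrier and one distance for each of these two bonds. It expected an early transition state.

Now you have three questions to put to the calculation: how long are the two changing bonds at the saddle point, how high does it lie, and how far along the path does it stand? Its saddle point has a single imaginary frequency of 294i cm-1, and the path has a single stage.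

Take the breaking bond. You begin with C3-O6 measuring 1.43 Å at the reactant end of the path. Next comes C3-O6 measuring 1.94 Å at the transition state, and the forecast of 1.95 Å for C3-O6 was 0.01 Å too long, which counts as a hit.

What of the forming bond? The path finishes with C7-S2 measuring 1.84 Å at the product end of the path, and it passes through C7-S2 measuring 2.35 Å at the transition state. The forecast of 2.35 Å for C7-S2 was exactly right, which counts as a hit.

How high is the climb? Begin with the convention: barriers are counted from the minimum at the reactant end of the path; unless something else is named they are given in electronic energy, in the gas phase, at ωB97M-V/def2-TZVP//B3LYP-D3(BJ)/def2-SVP. The two ends of the path are separated by a reaction energy of -4.4 kcal/mol in electronic energy between the minima at the two ends of the path at ωB97M-V/def2-TZVP//B3LYP-D3(BJ)/def2-SVP in the gas phase. Does the surrounding medium matter for the climb? Going from the gas phase to a conductor-like polarizable continuum model of acetonitrile at B3LYP-D3(BJ)/def2-SVP, in electronic energy, moves the barrier, counted from the reactant at its lowest located minimum, by 0.2 kcal/mol, which counts as about the same. At the other end of the range of media, going from the gas phase to a conductor-like polarizable continuum model of toluene at B3LYP-D3(BJ)/def2-SVP, in electronic energy, moves the barrier, counted from the reactant at its lowest located minimum, by 0.1 kcal/mol, which counts as about the same. Now the height itself, across the methods: with the saddle point and the minima on both sides kept as optimised at B3LYP-D3(BJ)/def2-SVP, the barrier in electronic energy above the minimum at the reactant end of the path in the gas phase comes to 22.1 kcal/mol at B3LYP-D3(BJ)/def2-SVP, 20.0 kcal/mol at B3LYP-D3(BJ)/6-31G(d), 29.0 kcal/mol at ωB97X-D/def2-SVP, 23.2 kcal/mol at ωB97X-D/def2-TZVP and 23.6 kcal/mol at ωB97M-V/def2-TZVP. For the height of the climb, the blind forecast of 18.0 kcal/mol for the barrier in electronic energy above the minimum at the reactant end of the path at ωB97M-V/def2-TZVP//B3LYP-D3(BJ)/def2-SVP in the gas phase was 5.6 kcal/mol too low.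

That leaves the third question, and for it you need the bond orders: bond orders are Wiberg bond orders in the IAO basis and charges are IAO charges, at B3LYP-D3(BJ)/def2-SVP. The saddle point carries C7-S2 with a bond order of 0.38 at the transition state and C3-O6 with a bond order of 0.44. Around the ring you also find C8-C3 with a bond order of 1.44, O6-S2 with a bond order of 1.16 and C7-C8 with a bond order of 2.37. What do the atoms at the sulfur-oxygen link do? Sulfur starts with a charge of 0.34 e on S2 at the reactant end of the path and arrives at a charge of 0.69 e on S2 at the transition state. Oxygen starts with a charge of -0.50 e on O6 at the reactant end of the path and arrives at a charge of -0.66 e on O6 at the transition state.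

Turn to the motion along the imaginary mode. Of the stretching of the two forming and breaking bonds in the imaginary mode, C7-S2 makes up 38%, and of the stretching of the two forming and breaking bonds in the imaginary mode, C3-O6 makes up 62%.

And the progress of each bond? C7-S2 stands at 46% of its change in bond order at the transition state, and C3-O6 stands at 54% of its change in bond order. On average the two forming and breaking bonds stand at 50% of their change in bond order.

So where on the path does the saddle point stand? The blind forecast that the transition state would be early does not hold: the transition state is central.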